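Which bonds have to be made and which broken when the two molecules of `[CH:9]#[N+:4][CH2-:3].C[C:6]#[C:1]c1ccccc1Cl>>C[C:6]1=[C:1](c2ccccc2Cl)[CH:9]=[N:4][CH2:3]1` become one?

The step drawn here, read from left to right, is a 1,3-dipolar cycloaddition of a nitrile ylide to an alkyne.

Two bonds have to be made, C9-C1 and C3-C6, and the drawing marks no bond as broken outright. The left side holds two molecules. One is the nitrile ylide `[CH:9]#[N+:4][CH2-:3]`, an open chain of three heavy atoms: C9 carries one hydrogen, N4 in the middle carries the positive formal charge, and C3 is a methylene end with the negative formal charge. The other is the alkyne `C[C:6]#[C:1]c1ccccc1Cl`, whose triple bond is C1-C6; C1 bears an ortho-chlorophenyl group and C6 bears a methyl group. The right side holds one uncharged molecule, `C[C:6]1=[C:1](c2ccccc2Cl)[CH:9]=[N:4][CH2:3]1`, with a five-membered ring that contains one nitrogen atom. The new bond C9-C1 joins the hydrogen-bearing end of the ylide to the aryl-bearing carbon of the alkyne. The new bond C3-C6 joins the methylene end to the methyl-bearing carbon. C1-C6, triple in the alkyne, is drawn as a double bond in the product, with the aryl and methyl groups on its two carbons. The carbon-nitrogen triple bond of the ylide is likewise drawn as a double bond in the product, and both formal charges are gone.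

Each reaction energy is the difference between the separate, relaxed molecules of the two sides: what the product side has, less what the reactant side has; the level is B3LYP-D3(BJ)/def2-SVP in the gas phase, for geometries and harmonic frequencies too; throughout this class two molecules become one. The correction of this step is +6.1 kcal/mol: its reaction energy is -89.4 kcal/mol in electronic energy and -83.3 kcal/mol with zero-point energy. Every vibration keeps some energy even at absolute zero, its zero-point energy; two molecules end as one, so free motion has turned into further vibrations, and the product side holds more zero-point energy. Class aside, over 22,029 computed steps in which two molecules become one, none larger than 28 non-hydrogen atoms, around a median of +4.5 kcal/mol, four in five of the corrections lie from +3.4 kcal/mol to +5.6 kcal/mol; for a step whose class is not counted, that gives: electronic reaction energy plus 4.5 kcal/mol, margin 1.1 kcal/mol. That count is mostly of cycloadditions, though, and a whole class of any kind can lie outside its margin. Set apart as this class, 296 counted steps show a median correction of +5.7 kcal/mol, with +5.4 kcal/mol to +6.4 kcal/mol for four in five; the step told here stands inside that range. Knowing the class sharpens the estimate: add 5.7 kcal/mol to the electronic reaction energy of a further step to reach the one with zero-point energy, margin 0.7 kcal/mol, as far as that range reaches from the median; the margins told here describe the correction's spread, not the reaction energy's accuracy. Here the rule by the count of molecules yields -84.9 kcal/mol and the calculation -83.3 kcal/mol: a gap of 1.6 kcal/mol, outside that rule's margin of 1.1 kcal/mol. With the class's median instead, -89.4 kcal/mol plus 5.7 kcal/mol makes -83.7 kcal/mol, 0.4 kcal/mol away from the computed -83.3 kcal/mol, inside the class's margin of 0.7 kcal/mol; on this step the class's rule is the closer of the two.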